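Start with the bonds you have to make and break, and read their labels off the drawing: `Cl/[CH:9]=[CH:8]/[CH:2]=[CH2:6].C[N:1]=[O:5]>>C[N:1]1[CH2:6][CH:2]=[CH:8][C@@H:9](Cl)[O:5]1`. The step drawn here, read from left to right, is a hetero-Diels-Alder reaction of a diene with a heterodienophile.

What are the two molecules? On the left you have the diene `[CH2:6]=[CH:2]/[CH:8]=[CH:9]/Cl`, a chain of four carbons in the sequence C6, C2, C8, C9. The double bonds are C6-C2 and C8-C9, and the single bond C2-C8 joins them. C6 is a methylene end, and C9 carries the chlorine. Across C8-C9, you see the chlorine and C2 drawn trans. Its partner, the heterodienophile `C[N:1]=[O:5]`, is nitrosomethane, with a methyl group on N1 and a double bond N1-O5.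

Which bonds are new? Two bonds form. C6-N1 joins the methylene end to the nitrogen, and C9-O5 joins the chlorine-bearing carbon to the oxygen. Which bonds are broken outright? None of them; the other four change their order. C6-C2 drops to a single bond, C8-C9 drops to a single bond, and N1-O5 drops to a single bond. C2-C8 rises to a double bond.

What do you get? In `C[N:1]1[CH2:6][CH:2]=[CH:8][C@@H:9](Cl)[O:5]1` you find a new six-membered ring with N1 and O5 as neighbours and C2-C8 as its one double bond. N1 now bears the methyl group, C6 and O5. C9 now bears the chlorine, a hydrogen and O5, and you see it drawn as a stereocentre. And the saddle point of this step? There the reacting atoms form a ring of six atoms, and its shape is endo.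

The geometries come from B3LYP-D3(BJ)/def2-SVP; the barriers, electronic energies in the gas phase, count from the separated molecules. The barrier of this step: 3.6 kcal/mol at B3LYP-D3(BJ)/def2-SVP; 13.2 kcal/mol at ωB97M-V/def2-TZVP; the move, +9.6 kcal/mol. Of its class 638 steps are computed alike: for them that move has a median of +5.2 kcal/mol, and eight of ten lie between +1.3 kcal/mol and +9.4 kcal/mol: this step lies over the upper end of that span. For a next step of this class computed alike: add the class's median to the barrier at B3LYP-D3(BJ)/def2-SVP and allow for 4.2 kcal/mol: so near the sum came to the barrier at ωB97M-V/def2-TZVP in eight of ten or more of these steps. Tried on this step: 8.8 kcal/mol expected, 13.2 kcal/mol found at ωB97M-V/def2-TZVP: off by 4.4 kcal/mol, outside the allowance.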